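The structure to examine is `O=C1N[CH2:10][c:8]2c(cc(O)[cH:6][c:7]2-[c:3]2[cH:1]ccc[c:4]2[Cl:9])N1c1c(Cl)cccc1Cl`. Begin at the far end of the drawing, with the benzene ring that carries a chlorine on each carbon flanking its point of attachment. That ring hangs from a nitrogen of a cyclic urea. Follow the urea around: from this nitrogen to the carbonyl carbon, then to the nitrogen bearing its hydrogen, and then to the methylene carbon carrying H10. This carbon leads into C8 of a central benzene ring, and the urea closes through the neighbouring aromatic carbon, which holds the starting nitrogen. Walking the other way around the central ring from that carbon, we pass an aromatic carbon with its hydrogen, then the carbon with the hydroxyl group, then C6, and finally C7. At C7 the walk leaves the ring along C7-C3, the moving part, and C3 opens a further benzene ring. No bond forms or breaks: this is a rotation around the bond linking two aromatic rings, through the flat form. The atoms flanking the bond decide what meets what during this motion. Around C7-C3, C4 bears a chlorine, C1 bears a hydrogen, C8 belongs to a fused ring and C6 bears a hydrogen. Behind the structures and energies stands OrbMol v2, which is a neural network potential.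

Start and end are drawn alike, and the drawing leaves several questions open. Which atoms of the central ring meet which atoms of the outer ring during the passage? How far must the ring planes turn? What is the tightest contact on each edge? Does the angle at C7 open, and does C7-C3 stretch? What does the passage cost, and where does the end lie?

The geometry answers first. In the flat form C8 lines up with C1, and C6 with C4. Before the turn the angle between the two ring planes is about 75°, at the transition state 6°, after the turn about 75°. The dihedral angle C8-C7-C3-C4 is 172° at the saddle point. Each edge of the passage now has its own contact. On the edge where C8 faces C1, the closest contact at the saddle point is H10···H1 at 1.76 Å. Where C6 passes C4, the nearest approach is H6···Cl9 at 2.21 Å. The potential imitates ωB97M-V in def2-TZVPD. The framework around the moving bond gives the remaining answers. The angle C8-C7-C3 is 121° before the turn, 125° in the transition state and 120° after the turn. C7-C3 moves from 1.49 Å before the turn to 1.52 Å at the saddle point and to 1.49 Å after the turn. The energies complete the walk. Gas-phase electronic energy is meant, measured from the first minimum. The passage carries a barrier of 21.7 kcal/mol. The path began from a single initial conformer. The end lies at 0.6 kcal/mol against the start, which counts as level. The passage with C8 facing C4 was not computed.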